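`COc1cccc([C:9]#[N+:3][N-:2]/[CH:6]=[CH:5]/C)c1`

The one new bond we have to make is C9-C5, and we read it straight off the drawing: `COc1cccc([C:9]#[N+:3][N-:2]/[CH:6]=[CH:5]/C)c1>>COc1cccc([C:9]2=[N:3][N:2]=[CH:6][C@@H:5]2C)c1`. On the left, C9 is drawn with a triple bond to N3, N3 carries the formal positive charge, and N2 carries the formal negative charge. N2 holds the vinyl unit, C6 double-bonded to C5. The rest of the drawing is bookkeeping around that one new bond. We see no bond marked to break. C9-N3 goes from triple to double. C6-C5 drops to a single bond. N2-C6 rises to a double bond. N2-N3 is drawn single on both sides, and we leave that bond as an open question for now.

Next, the neighbours. C9 carries the aryl ring with its methoxy group, and C5 carries a methyl group and one hydrogen. The product has a five-membered ring.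

The step drawn here, read from left to right, is a 1,5-electrocyclisation of an N-vinyl nitrile imine.

Several things are open at this point. How long is the new bond at the saddle point? How far along is it? What happens to the bonds around the ring? Does either end of the new bond give up electrons? How high is the climb, and where does the step end?

We start with the length. The optimised structure has a C9-C5 distance of 2.41 Å at the transition state, and the closed ring has a C9-C5 distance of 1.51 Å at the product end of the path.

To follow the bonds we need a yardstick: by bond order is meant the Wiberg bond order in the IAO basis, by charge the IAO charge, at B3LYP-D3(BJ)/def2-SVP. The new bond shows a C9-C5 bond order of 0.32 at the transition state, and C9-C5 stands at 27% of its change in bond order. As for the place of this point on the path, the transition state is early, and the path has a single stage.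

Now we go around the ring. The saddle point has a C9-N3 bond order of 1.95 at the transition state and an N2-N3 bond order of 1.36. Beside these stand an N2-C6 bond order of 1.35 and a C6-C5 bond order of 1.52.

What about the electrons at the two ends of the new bond? We begin with C9 with a charge of 0.05 e at the reactant end of the path and C5 with a charge of -0.20 e. At the saddle point the calculation has C9 with a charge of 0.03 e at the transition state and C5 with a charge of -0.19 e.

That leaves the energies, and here energies are given in electronic energy at PBE0-D3(BJ)/def2-TZVP//B3LYP-D3(BJ)/def2-SVP in the gas phase and a barrier is counted from the minimum at the reactant end of the path, unless something else is named. For the climb, the calculation gives a 15.9 kcal/mol barrier at PBE0-D3(BJ)/def2-TZVP//B3LYP-D3(BJ)/def2-SVP in the gas phase, in electronic energy, above the minimum at the reactant end of the path. The step ends with a -42.0 kcal/mol reaction energy at PBE0-D3(BJ)/def2-TZVP//B3LYP-D3(BJ)/def2-SVP in the gas phase, in electronic energy, between the minima at the two ends of the path. PBE0-D3(BJ)/def2-TZVP puts this step's reaction energy too high: on the same geometries ωB97M-V/def2-TZVP gives -49.1 kcal/mol.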